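I start with what the forecaster could see: two drawn molecules, the product, the bonds that change, the level and the medium. It saw no energy, no length, no bond order. I keep that in mind.

The structures come before anything else. Here partner A is `C=CC[N+:8](=[CH2:1])[O-:4]`, which bears C1, O4 and N8, and partner B is `[CH2:3]=[CH:7]C(F)(F)C(F)(F)F`, which bears C3 and C7. The product is `C=CC[N:8]1[CH2:1][CH2:3][C@H:7](C(F)(F)C(F)(F)F)[O:4]1`, a ring of five atoms as drawn. Two new bonds close it. C1-C3 forms. O4-C7 forms. The reacting atoms are C1, N8, O4, C3 and C7, and at the saddle point they make a ring of five atoms, in the exo arrangement.

Now the forecaster's reasoning, step by step. The forecaster thought that the pentafluoroethyl group would pull the empty orbital of the alkene down in energy. It reasoned that the filled orbital of the other molecule would then be the one to interact with it. The barrier should thus be somewhat under that of a plain alkene. The forecaster argued that the fluorinated group does not conjugate as an ester group would, so it expected no very small barrier. It reasoned further that counting from the complex should take away a part of the cost of bringing the two molecules into place.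

On geometry, the forecaster expected the carbon-carbon contact to be the tighter of the two. It reasoned that the fluorinated group should polarise the alkene and make the terminal carbon the electrophilic end. The nitrone carbon was mistakenly thought to be the nucleophilic end, which in a nitrone is the oxygen. The carbon-oxygen contact should therefore be the longer one, in the forecaster's view. The forecaster judged that both contacts would still stand above their final lengths, and it guessed an early transition state.

Now I turn to the optimised saddle point and take the carbon-carbon contact. It has a C1-C3 distance of 2.13 Å at the transition state. On that distance, the forecast of 2.18 Å for C1-C3 came out 0.05 Å too long, which counts as a hit. The end point for this bond is a C1-C3 distance of 1.54 Å at the product end of the path.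

Next the carbon-oxygen contact. The same structure shows an O4-C7 distance of 2.19 Å at the transition state. The forecast of 2.35 Å for O4-C7 came out 0.16 Å too long. In the product minimum I find an O4-C7 distance of 1.43 Å at the product end of the path.

How far have the bonds come? I need a convention here: the bond orders are of Wiberg's kind, in the IAO basis and the charges are IAO charges, at B3LYP-D3(BJ)/def2-SVP. With it, C1-C3 stands at 41% of its change in bond order at the transition state, and O4-C7 stands at 31% of its change in bond order. I note also that on average the two forming bonds stand at 36% of their change in bond order. As for the position of the saddle point, the blind forecast that the transition state would be early holds: the transition state is early.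

The path itself is quickly said: along the path the bonds change in one stage.

What remains is the height. The convention for energies: the level is ωB97M-V/def2-TZVP//B3LYP-D3(BJ)/def2-SVP in the gas phase and the energies are given in electronic energy, unless something else is named; a barrier is counted from the complex of the two partners. For the whole reaction the calculation gives a -32.7 kcal/mol reaction energy in electronic energy between the minima at the two ends of the path at ωB97M-V/def2-TZVP//B3LYP-D3(BJ)/def2-SVP in the gas phase. The climb comes out as a 13.7 kcal/mol barrier in electronic energy above the complex of the two partners at ωB97M-V/def2-TZVP//B3LYP-D3(BJ)/def2-SVP in the gas phase. For this quantity, the blind forecast of 13.5 kcal/mol for the barrier in electronic energy above the complex of the two partners at ωB97M-V/def2-TZVP//B3LYP-D3(BJ)/def2-SVP in the gas phase came out 0.2 kcal/mol too low, which counts as a hit.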